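Here is the step as drawn: `C[C:4]([CH3:5])=[CH:2][N-:9][N+:1]#[C:6]c1ccc(F)cc1>>C[C:4](=[CH2:5])/[CH:2]=[N:9]\[N:1]=[CH:6]\c1ccc(F)cc1`. What sits on the reacting atoms? C6 carries a para-fluorophenyl ring and is joined to N1 by a triple bond, with the formal positive charge on N1 and the formal negative charge on N9. C5 is a methyl carbon on C4, which also carries a second methyl group. C4 is double-bonded to C2, a carbon with one hydrogen that is bonded to N9. As drawn, from left to right, this step is a [1,6] shift of hydrogen from a methyl group, cis to the dipole on the far carbon of the vinyl group, to the nitrile carbon of an N-vinyl nitrile imine, giving an azine. This shift is one of two rival steps of this nitrile imine, and this calculation does not show it to beat the other, ring closure to a 4H-pyrazole. Which bonds change, then? Watch H5: H5-C5 breaks and H5-C6 forms. Along the chain, C5-C4 rises to a double bond, C4-C2 drops to a single bond, and C2-N9 rises to a double bond, while N1-C6 drops to a double bond. What is new in the azine? C5 is now a methylene end, C6 bears the former H5 beside its aryl ring, and the formal charges are gone. Counted from the reactant at its lowest located minimum: electronic energies, gas phase, geometries from B3LYP-D3(BJ)/def2-SVP throughout. At B3LYP-D3(BJ)/def2-SVP this step's barrier is 20.7 kcal/mol, at ωB97M-V/def2-TZVP 21.2 kcal/mol: a move by +0.5 kcal/mol. Computed alike, 99 steps of its class show a median move of +1.3 kcal/mol; the middle eight tenths reach from -0.2 kcal/mol to +2.3 kcal/mol: this step lies inside that span. The class moves by +1.3 kcal/mol in the median, by less than its allowance; on a single step the median may help or not; for a next step computed alike, put the ωB97M-V/def2-TZVP barrier at the B3LYP-D3(BJ)/def2-SVP barrier plus the class's median, allowance 1.5 kcal/mol: of the steps counted, eight of ten or more bear that out. With no median added, this step's two barriers, 20.7 kcal/mol and 21.2 kcal/mol, are 0.5 kcal/mol apart; counting the median in, the sum is 22.0 kcal/mol, the distance 0.8 kcal/mol: within the allowance; for this one step adding the median widens the miss. This step is not among the 99 steps counted.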